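`CN(C)C(=O)[C:3](=[O:1])[CH2:6][Si:7](C)(C)C`

I start with the bonds. Si7-O1 forms. Si7-C6 breaks. Those are the two changes at silicon, one of each kind. Around them the carbon skeleton adjusts: C6-C3 rises to a double bond, and C3-O1 drops to a single bond.

Let me check that against the structures. The reactant is `CN(C)C(=O)[C:3](=[O:1])[CH2:6][Si:7](C)(C)C`. The trimethylsilyl group hangs on the methylene carbon C6. C6 is bonded to the ketone carbon C3, and C3 carries the oxygen O1. On its other side C3 holds the dimethylamide group. The product is `CN(C)C(=O)[C:3]([O:1][Si:7](C)(C)C)=[CH2:6]`. Now silicon is on O1, and C6 is a terminal methylene end of an alkene. The dimethylamide group is drawn the same on both sides. So the silyl group moves from carbon to oxygen within one molecule, across C3. I commit to that reading: one step, four bonds touched, nothing else.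

Now the questions. How high is the saddle point for this shift? And is that height one number, or does it depend on how I ask? Which settings move it, and by how many units?

I need a convention to speak of heights at all. Here it is: barriers are counted from the reactant at its lowest located minimum; unless something else is named they are given in electronic energy, in the gas phase, at ωB97M-V/def2-TZVP//B3LYP-D3(BJ)/def2-SVP. For the silyl shift the calculation gives a barrier of 32.5 kcal/mol in electronic energy above the reactant at its lowest located minimum at ωB97M-V/def2-TZVP//B3LYP-D3(BJ)/def2-SVP in the gas phase.

Next I freeze the geometries and change only the method. I find that keeping the structures of the saddle point and of the minima on both sides as B3LYP-D3(BJ)/def2-SVP gave them, the barrier in electronic energy above the reactant at its lowest located minimum in the gas phase is 36.3 kcal/mol at B3LYP-D3(BJ)/def2-SVP, 34.2 kcal/mol at B3LYP-D3(BJ)/def2-TZVP, 35.1 kcal/mol at PBE0-D3(BJ)/def2-SVP, 32.7 kcal/mol at PBE0-D3(BJ)/def2-TZVP and 32.5 kcal/mol at ωB97M-V/def2-TZVP.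

I take the shifts one at a time against the geometry's own method. With the basis set changed alone, going from B3LYP-D3(BJ)/def2-SVP to B3LYP-D3(BJ)/def2-TZVP//B3LYP-D3(BJ)/def2-SVP, in electronic energy in the gas phase, lowers the barrier, counted from the reactant at its lowest located minimum, by 2.1 kcal/mol. With the functional changed alone, going from B3LYP-D3(BJ)/def2-SVP to PBE0-D3(BJ)/def2-SVP//B3LYP-D3(BJ)/def2-SVP, in electronic energy in the gas phase, lowers the barrier, counted from the reactant at its lowest located minimum, by 1.2 kcal/mol. With both changed, going from B3LYP-D3(BJ)/def2-SVP to PBE0-D3(BJ)/def2-TZVP//B3LYP-D3(BJ)/def2-SVP, in electronic energy in the gas phase, lowers the barrier, counted from the reactant at its lowest located minimum, by 3.6 kcal/mol.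

What does a surrounding medium do to the same saddle point? I go through the continuum models in turn. For toluene, going from the gas phase to a conductor-like polarizable continuum model of toluene at B3LYP-D3(BJ)/def2-SVP, in electronic energy, moves the barrier, counted from the reactant at its lowest located minimum, by 0.0 kcal/mol, which counts as about the same. In the other toluene model, going from the gas phase to the SMD (solvation model based on density) continuum model of toluene at B3LYP-D3(BJ)/def2-SVP, in electronic energy, moves the barrier, counted from the reactant at its lowest located minimum, by 0.1 kcal/mol, which counts as about the same. For acetonitrile, going from the gas phase to a conductor-like polarizable continuum model of acetonitrile at B3LYP-D3(BJ)/def2-SVP, in electronic energy, moves the barrier, counted from the reactant at its lowest located minimum, by 0.1 kcal/mol, which counts as about the same. Finally, going from the gas phase to the SMD (solvation model based on density) continuum model of acetonitrile at B3LYP-D3(BJ)/def2-SVP, in electronic energy, moves the barrier, counted from the reactant at its lowest located minimum, by 0.0 kcal/mol, which counts as about the same.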